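`CO[C:5](=O)[C@:8]1(C)[CH:1]=[CH:2][C:4](c2ccco2)=[CH:7]1`

Start with the drawing. C8 is a quaternary ring carbon: it carries a methyl group and the ester group, bonded through the ester carbon C5. C7 sits next to C8 and has one hydrogen. C4 sits next to C7 and bears the furyl ring. The ring itself is five-membered.

The step as drawn: `CO[C:5](=O)[C@:8]1(C)[CH:1]=[CH:2][C:4](c2ccco2)=[CH:7]1>>CO[C:5](=O)[C@@H:7]1[C:8](C)=[CH:1][CH:2]=[C:4]1c1ccco1`. The step drawn here, read from left to right, is a [1,5]-sigmatropic shift of an acyl group around a cyclopentadiene ring.

C5-C8 breaks, and the new bond C5-C7 forms. In the drawing, C8-C1 rises to a double bond and C4-C2 rises to a double bond. Likewise, C7-C4 drops to a single bond and C2-C1 drops to a single bond.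

The forecaster reasoned that the ester carbon would be a good migrating group, with its empty pi orbital able to interact with the ring in the transition state. That interaction should bring the barrier well below that of a plain alkyl migration. A hydrogen shift should still cost less. The forecaster thought the ring would already hold C5 close to C7.

The forecaster reasoned that moving the methyl group onto a double-bonded carbon would give a more substituted alkene. It expected relief at the quaternary centre to add to the gain. The furyl conjugation should stay in place. The ester should contribute little, since it would stay on a saturated carbon in both minima. The product should lie below the reactant.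

Convention for these notes: what follows is electronic energy at ωB97M-V/def2-TZVP on geometries from B3LYP-D3(BJ)/def2-SVP in the gas phase wherever nothing else is named, with each barrier counted from the reactant at its lowest located minimum. The climb to the saddle point comes out as a 30.3 kcal/mol barrier in electronic energy above the reactant at its lowest located minimum at ωB97M-V/def2-TZVP//B3LYP-D3(BJ)/def2-SVP in the gas phase. The blind forecast of 27.0 kcal/mol for the barrier in electronic energy above the reactant at its lowest located minimum at ωB97M-V/def2-TZVP//B3LYP-D3(BJ)/def2-SVP in the gas phase lies 3.3 kcal/mol under the calculated value.

Now the kinds of energy. The next one along brings a 28.9 kcal/mol barrier in electronic energy with zero-point energy above the reactant at its lowest located minimum at ωB97M-V/def2-TZVP//B3LYP-D3(BJ)/def2-SVP in the gas phase. Then comes a 28.8 kcal/mol barrier in enthalpy above the reactant at its lowest located minimum at ωB97M-V/def2-TZVP//B3LYP-D3(BJ)/def2-SVP in the gas phase.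

The free energy of activation is the difference in free energy between the saddle point and the starting minimum, the quantity that enters a rate expression.

The first free-energy figure is a 29.8 kcal/mol barrier in free energy (harmonic, 1 atm) above the reactant at its lowest located minimum at ωB97M-V/def2-TZVP//B3LYP-D3(BJ)/def2-SVP in the gas phase. The low-mode treatment brings a 29.3 kcal/mol barrier in free energy (low modes after Grimme, 1 atm) above the reactant at its lowest located minimum at ωB97M-V/def2-TZVP//B3LYP-D3(BJ)/def2-SVP in the gas phase. The other standard state gives a 29.8 kcal/mol barrier in free energy (harmonic, 1 M) above the reactant at its lowest located minimum at ωB97M-V/def2-TZVP//B3LYP-D3(BJ)/def2-SVP in the gas phase. Its low-mode partner is a 29.3 kcal/mol barrier in free energy (low modes after Grimme, 1 M) above the reactant at its lowest located minimum at ωB97M-V/def2-TZVP//B3LYP-D3(BJ)/def2-SVP in the gas phase.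

Where does the count start? A second zero is the minimum at the reactant end of the path. The count from there comes to a 30.3 kcal/mol barrier in electronic energy above the minimum at the reactant end of the path at ωB97M-V/def2-TZVP//B3LYP-D3(BJ)/def2-SVP in the gas phase.

Last, where the step leads. The step has a reaction energy of -3.0 kcal/mol in electronic energy between the minima at the two ends of the path at ωB97M-V/def2-TZVP//B3LYP-D3(BJ)/def2-SVP in the gas phase. The calculation also has a reaction energy of -5.2 kcal/mol in electronic energy between the minima at the two ends of the path at B3LYP-D3(BJ)/def2-SVP in the gas phase. The two sides show a reaction energy of -4.4 kcal/mol in electronic energy between the separate, relaxed molecules of the two sides at ωB97M-V/def2-TZVP//B3LYP-D3(BJ)/def2-SVP in the gas phase. The blind forecast of -4.0 kcal/mol for the reaction energy in electronic energy between the separate, relaxed molecules of the two sides at ωB97M-V/def2-TZVP//B3LYP-D3(BJ)/def2-SVP in the gas phase lies 0.4 kcal/mol over the calculated value and counts as a hit.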